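A: Start with the drawing, `CC(C)O[C:8](/[CH:5]=[N:9]/C)=[CH:4]/[O:2][C:1](C)=O>>CC(C)O/[C:8](=[CH:5]/[N:9](C)[C:1](C)=O)[CH:4]=[O:2]`. An acetyl group sits on O2, and O2 sits on C4. C4 is double-bonded to C8, which carries the isopropoxy group. C8 is also joined to C5, and C5 is double-bonded to N9, which bears a methyl group.

B: What has to change between the two sides?

A: N9-C1 forms and O2-C1 breaks, so the acetyl group ends up on N9. C4-O2 rises to a double bond and C8-C4 drops to a single bond. C5-C8 rises to a double bond and N9-C5 drops to a single bond.

B: What do we call the step?

A: As drawn, from left to right, this step is a 1,5-shift of an acyl group from oxygen to nitrogen.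

B: How high is the barrier, then? Which kind of energy do we quote, and counted from where?

A: Fix the terms first. What follows is electronic energy at ωB97M-V/def2-TZVP on geometries from B3LYP-D3(BJ)/def2-SVP in the gas phase wherever nothing else is named, with each barrier counted from the reactant at its lowest located minimum. On those terms the calculation gives the step a barrier of 16.0 kcal/mol in electronic energy above the reactant at its lowest located minimum at ωB97M-V/def2-TZVP//B3LYP-D3(BJ)/def2-SVP in the gas phase.

B: That is the bare electronic energy. What do we get with zero-point energy?

A: With it, the step has a barrier of 16.2 kcal/mol in electronic energy with zero-point energy above the reactant at its lowest located minimum at ωB97M-V/def2-TZVP//B3LYP-D3(BJ)/def2-SVP in the gas phase.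

B: And enthalpy? What is that quantity, strictly?

A: The enthalpy of activation is the difference in enthalpy between the saddle point and the reactant, with the zero-point and thermal terms included. Here the calculation arrives at a barrier of 15.1 kcal/mol in enthalpy above the reactant at its lowest located minimum at ωB97M-V/def2-TZVP//B3LYP-D3(BJ)/def2-SVP in the gas phase.

B: Now free energy.

A: In the harmonic treatment, the step has a barrier of 19.1 kcal/mol in free energy (harmonic, 1 atm) above the reactant at its lowest located minimum at ωB97M-V/def2-TZVP//B3LYP-D3(BJ)/def2-SVP in the gas phase.

B: How does that move look at the level used for the geometries?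

A: Going from electronic energy to free energy (harmonic, 1 atm) at B3LYP-D3(BJ)/def2-SVP in the gas phase raises the barrier, counted from the reactant at its lowest located minimum, by 3.1 kcal/mol.

B: And the low modes?

A: With that treatment the step shows a barrier of 18.2 kcal/mol in free energy (low modes after Grimme, 1 atm) above the reactant at its lowest located minimum at ωB97M-V/def2-TZVP//B3LYP-D3(BJ)/def2-SVP in the gas phase.

B: What about the standard state?

A: The harmonic treatment has a barrier of 19.1 kcal/mol in free energy (harmonic, 1 M) above the reactant at its lowest located minimum at ωB97M-V/def2-TZVP//B3LYP-D3(BJ)/def2-SVP in the gas phase. The Grimme treatment has a barrier of 18.2 kcal/mol in free energy (low modes after Grimme, 1 M) above the reactant at its lowest located minimum at ωB97M-V/def2-TZVP//B3LYP-D3(BJ)/def2-SVP in the gas phase.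

B: All of these start from the reactant at its lowest located minimum. Does any count start elsewhere?

A: The minimum at the reactant end of the path is a starting point of its own, and from it the calculation gives a barrier of 12.6 kcal/mol in electronic energy above the minimum at the reactant end of the path at ωB97M-V/def2-TZVP//B3LYP-D3(BJ)/def2-SVP in the gas phase.

B: Where does the step lead?

A: The step has a reaction energy in electronic energy between the minima at the two ends of the path at ωB97M-V/def2-TZVP//B3LYP-D3(BJ)/def2-SVP in the gas phase that comes to -5.2 kcal/mol. The path shows a reaction energy in electronic energy between the minima at the two ends of the path at B3LYP-D3(BJ)/def2-SVP in the gas phase that comes to -7.3 kcal/mol.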